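In `O/[CH:9]=[CH:1]/O.N[CH:5]=[O:3]>>N[CH:5]1[O:3][CH:1](O)[CH:9]1O` the bonds to make are C5-C9 and O3-C1, and the bonds to take down to single bonds are C1-C9 and C5-O3.

A class here gathers steps in which the same bonds change; in this step a carbon-carbon bond forms, a carbon-oxygen bond forms, a carbon-carbon double bond becomes a single bond and a carbon-oxygen double bond becomes a single bond; its fellow members are steps that start from two molecules, from a public data set, recomputed here. For the class it counts which bonds change and which of them share an atom, nothing else in the molecules; no member has more than 10 non-hydrogen atoms.

One partner, `O/[CH:9]=[CH:1]/O`, is a two-carbon enediol: C1 and C9 are joined by the double bond, each of them carries one hydroxyl group and one hydrogen, and the two hydroxyl groups stand trans across that bond as drawn. The other partner, `N[CH:5]=[O:3]`, is formamide: C5 carries an amino group and one hydrogen and is double-bonded to O3, the carbonyl oxygen. The two ends of the enediol meet different ends of the carbonyl group: C9 meets the carbonyl carbon C5, and C1 meets the carbonyl oxygen O3. At the saddle point the reacting atoms form a ring of four atoms.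

The product, `N[CH:5]1[O:3][CH:1](O)[CH:9]1O`, is an oxetane, a four-membered ring of three carbons and one oxygen. O3 is now the ring oxygen, flanked by C5 and C1. C5 bears the amino group and a hydrogen, C1 bears a hydroxyl group and a hydrogen, and C9, bonded to both of these carbons, bears a hydroxyl group and a hydrogen.

Counted from the separated molecules: electronic energies, gas phase, geometries from B3LYP-D3(BJ)/def2-SVP throughout. This step's barrier reads 49.5 kcal/mol at M06-2X/def2-TZVP and 48.0 kcal/mol at ωB97M-V/def2-TZVP, a move by -1.5 kcal/mol. The 193 steps of its class computed alike show -1.5 kcal/mol in the median for that change, eight of ten between -2.3 kcal/mol and -0.9 kcal/mol: this step lies inside that span. Take the barrier at M06-2X/def2-TZVP of a next step computed alike and add the median of its class; the barrier at ωB97M-V/def2-TZVP should lie within 0.8 kcal/mol of that: it held in eight of ten or more of these steps. Left as it stands, this step's 49.5 kcal/mol at M06-2X/def2-TZVP lies 1.5 kcal/mol from its barrier at ωB97M-V/def2-TZVP; once the median is added the distance is 0.0 kcal/mol (the sum: 48.0 kcal/mol): within the allowance. This step is one of the 193 steps counted.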